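`C=[C:6](C)[C:4](C)=O.[H]/N=[CH:5]\N`

A ring of four reacting atoms, C4, C5, H5 and C6, stands at the saddle point of `C=[C:6](C)[C:4](C)=O.[H]/N=[CH:5]\N>>[H]/N=[C:5](\N)[C:4](C)=O.C=[CH:6]C`. Sorted by what happens to the bonds, this step stands with steps that start from two molecules, from a public data set, recomputed at one level, in which likewise a carbon-carbon bond forms, a carbon-hydrogen bond forms, a carbon-carbon bond breaks and a carbon-hydrogen bond breaks. Of a structure only the changing bonds, and which of them have an atom in common, decide on membership; 10 non-hydrogen atoms is the largest member's size. The first reactant is a ketone with a carbon-carbon double bond next to its carbonyl group. Its carbonyl carbon C4 carries the oxygen, a methyl group and C6, and C6 in turn carries a second methyl group and the methylene end of the double bond. The second reactant is formamidine, whose central carbon C5 carries H5, an imino nitrogen with its own hydrogen, and an amino nitrogen. Neither reactant contains a ring, and no atom carries a formal charge as drawn. Two bonds break: C4-C6, the single bond that joins the carbonyl carbon to the alkene carbon, and C5-H5, which joins the central carbon of formamidine to H5. Two bonds form: C4-C5 and C6-H5. The new C4-C5 bond gives C5 an acetyl group beside its two nitrogens. The new C6-H5 bond gives C6 a hydrogen beside its methyl group and methylene end, and that fragment is propene. Both barriers count from the separated molecules, at B3LYP-D3(BJ)/def2-SVP in the gas phase, with geometries and harmonic frequencies of that level; in this class two molecules meet at the saddle point. A barrier with zero-point energy is the electronic barrier plus the change in the energy that vibrations retain at absolute zero. With zero-point energy the barrier of this step reads 70.0 kcal/mol, in electronic energy 72.0 kcal/mol: they differ by the correction, -2.0 kcal/mol. -1.5 kcal/mol is the median correction over 85 of the class's steps, and -2.5 kcal/mol to -0.6 kcal/mol holds four in five of them; the step told here lies inside that range. A margin of 1.0 kcal/mol around the electronic barrier less 1.5 kcal/mol took in at least four in five of these steps: keep it for a further step. Here: 70.5 kcal/mol with the median correction, 70.0 kcal/mol by the calculation: 0.5 kcal/mol apart, inside the margin.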